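Question: for the step drawn here, which bonds change between which atoms, what is its barrier in two kinds of calculation, and what is to be allowed for on a next step of the same class?

The reaction as drawn is `[CH3:7][OH:8].C[C:3](C)=[N:9]c1cccc(C#N)c1>>[CH2:7]=[O:8].C[CH:3](C)[NH:9]c1cccc(C#N)c1`. The step drawn here, read from left to right, is an uncatalysed transfer of two hydrogens from an alcohol to an imine.

The alcohol is methanol. Its carbon, C7, bears three hydrogens, among them H7, and is joined to the hydroxyl oxygen O8, which carries H8. C7 has no substituent beyond O8 and these hydrogens. The imine is built on the carbon C3, which bears two methyl groups and is doubly bonded to the nitrogen N9. In the drawn imine, neither C3 nor N9 carries a hydrogen. The one other group on N9 is a benzene ring, joined through one of its six carbons, and this ring holds a cyano group meta to N9. The ring, the cyano group and the methyl groups stay unchanged between the two sides of the reaction.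

Two bonds to hydrogen break: H7-C7 on the carbon of methanol and O8-H8 on its oxygen. Two bonds to hydrogen form: H7-C3 and H8-N9. H7 thus passes from carbon to carbon, from C7 to C3, and H8 passes from oxygen to nitrogen, from O8 to N9. C7-O8 rises to a double bond, and C3-N9 drops to a single bond. The products are formaldehyde, in which O8 is bound to C7 alone, and a secondary amine, in which C3 now bears the former H7 along with its two methyl groups and N9 bears the former H8 along with the ring.

Geometries from B3LYP-D3(BJ)/def2-SVP; on them electronic energies in the gas phase, barriers from the separated molecules. This step's barrier is 19.3 kcal/mol at B3LYP-D3(BJ)/def2-SVP and 31.0 kcal/mol at ωB97M-V/def2-TZVP: it moves by +11.7 kcal/mol. The class's own record, 31 steps computed alike: a median move of +11.0 kcal/mol, eight of ten from +10.3 kcal/mol to +12.4 kcal/mol: this step lies inside that span. The barrier at B3LYP-D3(BJ)/def2-SVP with the class's median added came within 1.4 kcal/mol of the barrier at ωB97M-V/def2-TZVP in eight of ten or more of these steps: allow for as much on a next step of the class. On this step itself 19.3 kcal/mol with the median added gives 30.3 kcal/mol, 0.7 kcal/mol from the 31.0 kcal/mol at ωB97M-V/def2-TZVP: within that allowance.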